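Bonds to track in `C[C@:7]1(CC#N)[CH:9]=[CH:4][S:1]1>>C/[C:7](CC#N)=[CH:9]\[CH:4]=[S:1]`: S1-C7 is the one bond that has to break, and no bond between new partners has to be made. As drawn, from left to right, this step is a four-electron ring opening of a 2H-thiete. The reactant `C[C@:7]1(CC#N)[CH:9]=[CH:4][S:1]1` is a four-membered ring of S1, C4, C9 and C7, with a double bond between C4 and C9. C7 is the saturated ring carbon and a stereocentre, and it carries a methyl group and a cyanomethyl group. C4 and C9 each carry one hydrogen. Breaking S1-C7 opens the ring to the chain `C/[C:7](CC#N)=[CH:9]\[CH:4]=[S:1]`. S1-C4 rises to a double bond, which leaves S1 as a terminal sulfur on a thioaldehyde carbon. C9-C7 rises to a double bond and C4-C9 drops to a single bond. C7 is no longer a stereocentre. Both barriers are electronic energies in the gas phase, counted from the reactant at its lowest located minimum, on geometries from B3LYP-D3(BJ)/def2-SVP. +0.3 kcal/mol: by so much this step's barrier moves from B3LYP/def2-SVP, 25.9 kcal/mol, to B3LYP-D3(BJ)/def2-SVP, 26.2 kcal/mol. In its class 106 steps are computed alike, median move +0.2 kcal/mol; between -0.5 kcal/mol and +0.7 kcal/mol fall eight of ten moves: this step lies inside that span. Little comes from the class's median move, +0.2 kcal/mol, so look to the allowance; on a next step computed alike the B3LYP/def2-SVP barrier and the class's median together estimate the barrier that B3LYP-D3(BJ)/def2-SVP would give, allowance 0.7 kcal/mol: it held in eight of ten or more of these steps. With no median added, this step's two barriers, 25.9 kcal/mol and 26.2 kcal/mol, are 0.3 kcal/mol apart; adding the median gives 26.1 kcal/mol and leaves 0.1 kcal/mol: within the allowance. This step is itself among the 106 steps counted. With the geometries unchanged, a better level, ωB97M-V/def2-TZVP, gives this step a barrier of 33.2 kcal/mol.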